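Student: How high is the barrier when `C=[C:8]=[CH:7][CH2:1]C` and `[NH:3]=[C:9]=O` combine to `C=C(/C=C\C)C(N)=O`, and what does each level make of it?

Tutor: Start with the bonds. C9-C8 forms, which ties the carbon of the second molecule to the central carbon of the allene. N3-H1 forms as well, and C1-H1 breaks: the hydrogen leaves the methylene carbon C1 and ends on the nitrogen. In the drawn structures C8-C7 drops to a single bond, C7-C1 rises to a double bond, and C9-N3 drops to a single bond. The labelled reaction is `C=[C:8]=[CH:7][CH2:1]C.O=[C:9]=[NH:3]>>C=[C:8]([C:9](=O)[NH2:3])/[CH:7]=[CH:1]\C`. Follow the atoms round: C8, C7, C1, H1, N3, C9, and back to C8. At the saddle point these reacting atoms form a ring of six atoms, and all the changes belong to the same step.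

What does it cost to reach that saddle point from the two molecules? Before any energy, the convention: the level is B3LYP-D3(BJ)/def2-SVP in the gas phase and the energies are given in electronic energy, unless something else is named; a barrier is counted from the separated molecules. The saddle point and the minima on both sides were optimised there, and every other level is a single point on those geometries. For the geometry's own level the calculation finds a barrier of 32.0 kcal/mol in electronic energy above the separated molecules at B3LYP-D3(BJ)/def2-SVP in the gas phase.

What do the other levels give for the same step? Take them by name, beginning with the one that keeps the basis set. The computed value is a barrier of 37.7 kcal/mol in electronic energy above the separated molecules at B3LYP/def2-SVP//B3LYP-D3(BJ)/def2-SVP in the gas phase. Set against the geometry's own level, going from B3LYP-D3(BJ)/def2-SVP to B3LYP/def2-SVP//B3LYP-D3(BJ)/def2-SVP, in electronic energy in the gas phase, raises the barrier, counted from the separated molecules, by 5.7 kcal/mol.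

Now the two levels with the other basis set. One of them yields a barrier of 40.6 kcal/mol in electronic energy above the separated molecules at M06-2X/def2-TZVP//B3LYP-D3(BJ)/def2-SVP in the gas phase. As for its shift, going from B3LYP-D3(BJ)/def2-SVP to M06-2X/def2-TZVP//B3LYP-D3(BJ)/def2-SVP, in electronic energy in the gas phase, raises the barrier, counted from the separated molecules, by 8.6 kcal/mol.

The remaining level returns a barrier of 40.6 kcal/mol in electronic energy above the separated molecules at ωB97M-V/def2-TZVP//B3LYP-D3(BJ)/def2-SVP in the gas phase. Here going from B3LYP-D3(BJ)/def2-SVP to ωB97M-V/def2-TZVP//B3LYP-D3(BJ)/def2-SVP, in electronic energy in the gas phase, raises the barrier, counted from the separated molecules, by 8.6 kcal/mol.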